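For the step `F/[CH:8]=[CH:4]/COC/[CH:9]=[CH:3]/[CH:5]=[CH:1]/Cl>>F[C@H:8]1[C@@H:4]2COC[C@H:9]2[CH:3]=[CH:5][C@H:1]1Cl`, what does the barrier come to at each level of theory, and what does going to each level do to it?

A fluorine atom sits on C8 and a chlorine atom sits on C1, so both halogens stand on reacting carbons. Next to C4 stands a methylene group, and next to C9 stands another. These two methylene groups are joined through one oxygen atom, and this link ties the two reacting parts into a single chain. On one side of the link lies the double bond C4-C8. On the other side lie the double bonds C9-C3 and C5-C1, joined by the single bond C3-C5.

As drawn, from left to right, this step is an intramolecular Diels-Alder reaction.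

Two bonds form, C9-C4 and C1-C8. C3-C5 rises to a double bond. C9-C3 drops to a single bond, C5-C1 drops to a single bond, and C4-C8 drops to a single bond. The drawn product holds a six-membered ring fused to a five-membered ring that contains the oxygen atom.

The saddle point and the minima on both sides were optimised at B3LYP-D3(BJ)/def2-SVP, and every other level here is a single point on those geometries. In the calculation, the saddle point is trans: the two rings meet at a reacting carbon-carbon bond, and the two atoms on its carbons that lie in neither ring are on opposite sides of that bond.

Three things are open. What does each other level do to the barrier? How high is the barrier at each level? What is the reaction energy at each level?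

Unless something else is named, an energy here is an electronic energy at B3LYP-D3(BJ)/def2-SVP in the gas phase and a barrier is counted from the reactant at its lowest located minimum.

Take the shifts in turn. With the same functional on a new basis set, going from B3LYP-D3(BJ)/def2-SVP to B3LYP-D3(BJ)/def2-TZVP//B3LYP-D3(BJ)/def2-SVP, in electronic energy in the gas phase, raises the barrier, counted from the reactant at its lowest located minimum, by 2.2 kcal/mol. Next comes a different functional on that basis set, and going from B3LYP-D3(BJ)/def2-SVP to M06-2X/def2-TZVP//B3LYP-D3(BJ)/def2-SVP, in electronic energy in the gas phase, raises the barrier, counted from the reactant at its lowest located minimum, by 4.1 kcal/mol. A third functional then enters on another basis set, and going from B3LYP-D3(BJ)/def2-SVP to ωB97X-D/6-311+G(d,p)//B3LYP-D3(BJ)/def2-SVP, in electronic energy in the gas phase, raises the barrier, counted from the reactant at its lowest located minimum, by 4.9 kcal/mol. For that third functional on the basis set of the two levels named before, going from B3LYP-D3(BJ)/def2-SVP to ωB97X-D/def2-TZVP//B3LYP-D3(BJ)/def2-SVP, in electronic energy in the gas phase, raises the barrier, counted from the reactant at its lowest located minimum, by 6.0 kcal/mol.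

Now the barriers themselves, in the same order of levels. The step starts from a 25.9 kcal/mol barrier in electronic energy above the reactant at its lowest located minimum at B3LYP-D3(BJ)/def2-SVP in the gas phase. With the new basis set it carries a 28.1 kcal/mol barrier in electronic energy above the reactant at its lowest located minimum at B3LYP-D3(BJ)/def2-TZVP//B3LYP-D3(BJ)/def2-SVP in the gas phase. The second functional gives a 30.0 kcal/mol barrier in electronic energy above the reactant at its lowest located minimum at M06-2X/def2-TZVP//B3LYP-D3(BJ)/def2-SVP in the gas phase. The third functional gives a 30.8 kcal/mol barrier in electronic energy above the reactant at its lowest located minimum at ωB97X-D/6-311+G(d,p)//B3LYP-D3(BJ)/def2-SVP in the gas phase on its first basis set and a 31.9 kcal/mol barrier in electronic energy above the reactant at its lowest located minimum at ωB97X-D/def2-TZVP//B3LYP-D3(BJ)/def2-SVP in the gas phase on its second.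

The other end of the path remains, the product against the reactant. The calculation arrives at a reaction energy that comes to -33.4 kcal/mol in electronic energy between the reactant and the product, each at its lowest located minimum at B3LYP-D3(BJ)/def2-SVP in the gas phase. With the new basis set the step shows a reaction energy that comes to -27.7 kcal/mol in electronic energy between the reactant and the product, each at its lowest located minimum at B3LYP-D3(BJ)/def2-TZVP//B3LYP-D3(BJ)/def2-SVP in the gas phase. The second functional gives a reaction energy that comes to -33.5 kcal/mol in electronic energy between the reactant and the product, each at its lowest located minimum at M06-2X/def2-TZVP//B3LYP-D3(BJ)/def2-SVP in the gas phase. The third functional gives a reaction energy that comes to -37.2 kcal/mol in electronic energy between the reactant and the product, each at its lowest located minimum at ωB97X-D/6-311+G(d,p)//B3LYP-D3(BJ)/def2-SVP in the gas phase on its first basis set and a reaction energy that comes to -34.9 kcal/mol in electronic energy between the reactant and the product, each at its lowest located minimum at ωB97X-D/def2-TZVP//B3LYP-D3(BJ)/def2-SVP in the gas phase on its second.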